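In `COc1cccc([C:7]2=[CH:3][C:5](=O)[C@H:8]2OC)c1>>COc1cccc(/[C:7]([CH:3]=[C:5]=O)=[CH:8]\OC)c1` one bond has to break: C5-C8, which joins the carbonyl carbon C5 to C8, the carbon that carries the methoxy group and a hydrogen. Nothing has to be made between atoms that are unbonded in the reactant. The other drawn changes are changes of order: C3-C7 drops to a single bond, C5-C3 rises to a double bond, and C7-C8 rises to a double bond. The drawn reactant is a four-membered ring that contains a ketone and bears a methoxyphenyl group on one of its alkene carbons. That aryl group stands on C7 on both sides of the arrow, C3 keeps its one hydrogen, and C5 keeps its oxygen, now within a ketene unit. C8 is a stereocentre in the reactant; in the product it is an alkene carbon with a drawn geometry. As drawn, from left to right, this step is an electrocyclic ring opening of a cyclobutenone to a vinylketene.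

What stays open concerns the path: where the transition state stands on it, how long C5-C8 is at that point, and how high the barrier is. This discussion stays with the one case and with what the calculated path contains. The path has a single stage. The level is B3LYP-D3(BJ)/def2-SVP in the gas phase and the energies are given in electronic energy, unless something else is named; a barrier is counted from the minimum at the reactant end of the path. Charges are IAO charges and bond orders are Wiberg bond orders in the IAO basis.

The bond to look at along the path is C5-C8. 4% into the stretch of the path in which the bonds change, the electronic energy at B3LYP-D3(BJ)/def2-SVP in the gas phase stands at 7.3 kcal/mol above the minimum at the reactant end of the path; C5-C8 is 1.64 Å long (bond order 0.84).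

Where on the stretch does C5-C8 reach the midpoint of its change? C5-C8 reaches half of its change at 56% of the stretch of the path in which the bonds change.

Where does the transition state lie? The transition state comes at 60% of that stretch.

How long is C5-C8 at that transition state, and what bond order does it keep? 60% into the stretch of the path in which the bonds change, the electronic energy at B3LYP-D3(BJ)/def2-SVP in the gas phase stands at 22.2 kcal/mol above the minimum at the reactant end of the path; C5-C8 is 2.09 Å long (bond order 0.41).

How high is the barrier? The calculation gives a 22.2 kcal/mol barrier in electronic energy above the minimum at the reactant end of the path at B3LYP-D3(BJ)/def2-SVP in the gas phase. Beside it stands a 25.9 kcal/mol barrier in electronic energy above the minimum at the reactant end of the path at ωB97M-V/def2-TZVP//B3LYP-D3(BJ)/def2-SVP in the gas phase.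

How far have the bond changes come at the transition state? Judged by how far the bond changes have come, the transition state is central.

Once more the bond to look at is C5-C8. 100% into the stretch of the path in which the bonds change, the electronic energy at B3LYP-D3(BJ)/def2-SVP in the gas phase stands at 10.3 kcal/mol above the minimum at the reactant end of the path; C5-C8 is 2.50 Å long (bond order 0.08). At 100% of that stretch the path is not yet at its end: the energy there lies 10.2 kcal/mol above the minimum at the product end of the path. The step has a reaction energy in electronic energy between the minima at the two ends of the path at B3LYP-D3(BJ)/def2-SVP in the gas phase that comes to 0.1 kcal/mol.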